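`c1cc([C:4]2=[CH:10][C:3](=[O:5])[C:1](=[O:7])[O:8]2)ccn1`

Groups as drawn: a pyridine ring sits on C4, joined through the carbon para to its nitrogen; O8 is the other substituent on C4; C10 bears one hydrogen; C3 bears the ketone oxygen O5; C1 bears O7 and is also bonded to O8: `c1cc([C:4]2=[CH:10][C:3](=[O:5])[C:1](=[O:7])[O:8]2)ccn1>>c1cc([C:4]([CH:10]=[C:3]=[O:5])=[O:8])ccn1.[C-:1]#[O+:7]`.

As drawn, from left to right, this step is a loss of carbon monoxide from a furan-2,3-dione to an alpha-oxoketene.

The reactant, `[O:5]=[C:3]1[CH:10]=[C:4](c2ccncc2)[O:8][C:1]1=[O:7]`, has a five-membered ring made of C4, C10, C3, C1 and O8. C4 and C10 share the one carbon-carbon double bond of this ring. C3 and C1 are two adjacent carbonyl carbons, bonded to each other. C1 with O7 and O8 is a cyclic ester, and O8 closes the ring back to C4. The pyridine ring keeps all its bonds and plays no drawn part in the change. Nothing joins from outside: the atoms of the one reactant are shared out over two products.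

Two ring bonds break, O8-C1 and C1-C3. That takes C1 out of the ring with O7 still attached. C1-O7 rises to a triple bond. The new molecule here is carbon monoxide, `[C-:1]#[O+:7]`, drawn with a formal minus charge on C1 and a formal plus charge on O7. With the ring opened, the rest is the chain `[O:5]=[C:3]=[CH:10][C:4](=[O:8])c1ccncc1`. O8 stays on C4, and O8-C4 rises to a double bond, which makes C4 a ketone carbon bearing the pyridine ring. C10-C4 drops to a single bond. C3-C10 rises to a double bond, and C3 now has double bonds to both C10 and O5, the new ketene unit.

Geometries from B3LYP-D3(BJ)/def2-SVP; on them electronic energies in the gas phase, barriers from the reactant at its lowest located minimum.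

This step's barrier reads 28.6 kcal/mol at M06-2X/def2-TZVP and 27.4 kcal/mol at ωB97M-V/def2-TZVP, a move by -1.2 kcal/mol.

The 219 steps of its class computed alike show -1.0 kcal/mol in the median for that change, eight of ten between -1.5 kcal/mol and -0.4 kcal/mol: this step lies inside that span.

Add the class's median to a barrier at M06-2X/def2-TZVP: in eight of ten or more of these steps the sum lay within 0.6 kcal/mol of the barrier at ωB97M-V/def2-TZVP; on a next step of the class allow for as much.

On this step itself 28.6 kcal/mol with the median added gives 27.6 kcal/mol, 0.2 kcal/mol from the 27.4 kcal/mol at ωB97M-V/def2-TZVP: within that allowance.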